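`C[C:1]1=[CH:8]C[CH:4]=[CH:3]1.O=C[CH:9]=[CH2:5]`

Start with the ring of six reacting atoms at the saddle point: C1, C3, C4, C5, C9 and C8. You can trace it in `C[C:1]1=[CH:8]C[CH:4]=[CH:3]1.O=C[CH:9]=[CH2:5]>>C[C:1]1=[CH:3][C@H:4]2C[C@@H:8]1[C@H:9](C=O)[CH2:5]2`. The diene `C[C:1]1=[CH:8]C[CH:4]=[CH:3]1` brings C8, C1, C3 and C4, all of them members of its five-membered carbon ring, and C1 carries the methyl group. The partner `[CH2:5]=[CH:9]C=O` brings C9 and C5, and C9 is the carbon that bears the aldehyde group. What has to happen? C8-C9 forms and C4-C5 forms. C1-C3 rises to a double bond. C8-C1 drops to a single bond, C3-C4 drops to a single bond, and C9-C5 drops to a single bond. The approach treated here is the exo one, with the enal s-cis, and it ends in the bicyclic aldehyde `CC1=C[C@@H]2C[C@@H](C=O)[C@H]1C2`.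

Now the question you came for: how high is the barrier? And a second one right behind it: high in which kind of energy? One saddle point can carry several correct answers, so a convention comes before any value. In what follows, energies are given in electronic energy at ωB97M-V/def2-TZVP//B3LYP-D3(BJ)/def2-SVP in the gas phase, unless something else is named, and a barrier is counted from the separated molecules.

For the bare climb the calculation gives a 13.2 kcal/mol barrier in electronic energy above the separated molecules at ωB97M-V/def2-TZVP//B3LYP-D3(BJ)/def2-SVP in the gas phase. What does the zero-point energy do to it? With that term included you have a 15.3 kcal/mol barrier in electronic energy with zero-point energy above the separated molecules at ωB97M-V/def2-TZVP//B3LYP-D3(BJ)/def2-SVP in the gas phase. Next in line is the enthalpy. The enthalpy of activation is the enthalpy of the transition state minus the enthalpy of the starting molecules, thermal terms included. As for its size here, going from electronic energy to enthalpy at B3LYP-D3(BJ)/def2-SVP in the gas phase raises the barrier, counted from the separated molecules, by 1.3 kcal/mol.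

Then comes the free energy, the kind you meet when rates are discussed. What happens on this move? In the harmonic treatment, going from electronic energy to free energy (harmonic, 1 atm) at B3LYP-D3(BJ)/def2-SVP in the gas phase raises the barrier, counted from the separated molecules, by 14.9 kcal/mol. The computed value itself is a 28.0 kcal/mol barrier in free energy (harmonic, 1 atm) above the separated molecules at ωB97M-V/def2-TZVP//B3LYP-D3(BJ)/def2-SVP in the gas phase. Does the standard state matter? Quoted for the other standard state, the same saddle point stands at a 26.1 kcal/mol barrier in free energy (harmonic, 1 M) above the separated molecules at ωB97M-V/def2-TZVP//B3LYP-D3(BJ)/def2-SVP in the gas phase. One choice is left, the handling of the low vibrational modes, and with that treatment the optimised structure yields a 28.4 kcal/mol barrier in free energy (low modes after Grimme, 1 atm) above the separated molecules at ωB97M-V/def2-TZVP//B3LYP-D3(BJ)/def2-SVP in the gas phase.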